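On first seeing the two small molecules, the forecaster pictured a single closed event in which one of them adds across the carbon-oxygen double bond of the other. Before retelling that reasoning it helps to fix the names: partner A is `O=[CH:7]O`, which bears C7 and H7, and partner B is `N=[C:3]=[O:5]`, which bears C3 and O5. As drawn, the whole change reads `O=[CH:7]O.N=[C:3]=[O:5]>>[H]/N=[CH:3]/[O:5][C:7](=O)O`. Four atoms take part. H7 sits on C7 at the start and on C3 at the end. O5 is doubly bonded to C3 at the start and ends as the bridge between C3 and C7. C7-H7 breaks, C3-H7 forms and C7-O5 forms. The four reacting atoms make a ring of four at the transition state.

The forecaster reasoned that H7 would leave C7 carrying its electrons and would land on the central carbon of the cumulated system. It expected O5 to take up electron density as its double bond opened and to bond to C7 in the same event. A ring this tight with a hydrogen passing between two carbons should, in the forecaster's view, give the hydrogen a poor line of approach, so the forecaster expected a climb well above that of an ordinary proton transfer. The forecaster thought that the hydroxyl group on C7 would ease the positive charge building there by lending its lone pairs. It reasoned too that the nitrogen would take up the electron flow from the opening double bond, and it judged that this push and pull would soften the climb but would still leave the step hard. The forecaster argued that the product would offer no real driving force, so the saddle point should lie neither clearly toward the starting pair nor clearly toward the product. For the geometry, the forecaster pictured H7 roughly midway between the two carbons with its old bond stretched. The new bond from O5 to C7 was expected to be still long, since the forecaster assumed that bonding to the carboxyl carbon would trail the motion of the hydrogen.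

Now to the optimised saddle point, starting with the hydrogen. In partner A the calculation has C7-H7 measuring 1.11 Å at the reactant end of the path, and the saddle point has C7-H7 measuring 1.42 Å at the transition state. The forecast of 1.35 Å for C7-H7 was 0.07 Å too short, which counts as a hit. On the other side of the hydrogen, the geometry shows C3-H7 measuring 1.37 Å, on its way to C3-H7 measuring 1.10 Å at the product end of the path. The motion along the reaction coordinate carries a single imaginary frequency of 1269i cm-1, and of the stretching of the three forming and breaking bonds in the imaginary mode, C7-H7 makes up 50%. The heavy-atom bond of the ring comes next. The computed structure has C7-O5 measuring 1.79 Å at the transition state, against C7-O5 measuring 1.35 Å at the product end of the path. As to that distance, the blind forecast of 1.80 Å for C7-O5 at the transition state was 0.01 Å too long, which counts as a hit.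

How far along is each bond when counted by bond order? A word on terms: by bond order is meant the Wiberg bond order in the IAO basis, by charge the IAO charge, at B3LYP-D3(BJ)/def2-SVP. For the bond being given up, C7-H7 stands at 58% of its change in bond order at the transition state. For the hydrogen's new bond, C3-H7 stands at 47% of its change in bond order, and for the bond to oxygen, C7-O5 stands at 38% of its change in bond order. Over the set, the three forming and breaking bonds have made 48% of their change in bond order on average. On where the saddle point lies along the path, the blind forecast that the transition state would be central holds: the saddle point is central.

What remains is the height of the climb. The convention for energies is this: unless something else is named, an energy here is an electronic energy at ωB97M-V/def2-TZVP on geometries from B3LYP-D3(BJ)/def2-SVP in the gas phase, and a barrier is counted from the separated molecules. A look at what each molecule pays to reach its saddle-point shape comes before the height itself: the electronic distortion energy of partner A at B3LYP-D3(BJ)/def2-SVP in the gas phase, 32.1 kcal/mol, is larger than that of partner B, 22.9 kcal/mol. The contact between the two bent molecules brings an electronic interaction energy of 17.0 kcal/mol between the two distorted partners at the transition state at B3LYP-D3(BJ)/def2-SVP in the gas phase. The bookkeeping closes, as the 32.1 kcal/mol of electronic energy to distort partner A, the 22.9 kcal/mol of electronic energy to distort partner B and the electronic interaction energy of 17.0 kcal/mol between them add up to the barrier of 72.0 kcal/mol in electronic energy above the separated molecules at B3LYP-D3(BJ)/def2-SVP in the gas phase. A second functional on the same geometries yields a 77.9 kcal/mol barrier in electronic energy above the separated molecules at M06-2X/def2-TZVP//B3LYP-D3(BJ)/def2-SVP in the gas phase. The reference method arrives at a 76.7 kcal/mol barrier in electronic energy above the separated molecules at ωB97M-V/def2-TZVP//B3LYP-D3(BJ)/def2-SVP in the gas phase. Against that figure, the blind forecast of 48.0 kcal/mol for the barrier in electronic energy above the separated molecules at ωB97M-V/def2-TZVP//B3LYP-D3(BJ)/def2-SVP in the gas phase was 28.7 kcal/mol too low.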